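The forecaster in this case could see the structures of one reaction, the bonds that change in it, the method, the medium and what was being asked. The reaction as drawn was `C[N:8]1[C:4](=[O:9])[C:5](=O)[C:6](Cl)=[C:2]1c1cccc(F)c1>>C/[N:8]=[C:2](\c1cccc(F)c1)[C:6](Cl)=[C:5]=O.[C-:4]#[O+:9]`. The step drawn here, read from left to right, is a loss of carbon monoxide from a pyrrole-2,3-dione to an imidoylketene. The reactant is a five-membered ring. Its ring atoms are N8, C4, C5, C6 and C2, in that order around the ring. N8 carries a methyl group, C2 a fluorinated phenyl ring and C6 a chlorine atom. C4 and C5 each bear a carbonyl oxygen, and the one on C4 is O9. C6 and C2 share the double bond of the ring. As drawn, N8-C4 and C4-C5 break, and C4 leaves with O9 as carbon monoxide. In the open chain that remains, N8-C2 rises to a double bond, C5-C6 rises to a double bond and C6-C2 drops to a single bond, while in the carbon monoxide C4-O9 rises to a triple bond. What the forecaster could not see was any computed quantity: the height of the barrier, the distances at the saddle point, or how far each bond would have travelled there.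

From these structures the forecaster reasoned that the lone pair on N8 would go on donating into the carbonyl at C4 as that carbon departed. It expected N8-C4 to stretch only moderately at the transition state. The forecaster judged that a bond between two carbonyl carbons would be weak from the outset. It expected C4-C5 to stretch the further of the two. The forecaster argued that the aryl group on C2 would stabilize the developing conjugation of the imine. It assumed that the chlorine on C6 and the forming ketene would accommodate the shifting electrons. It concluded that these features should hold the barrier down. The forecaster reasoned that both bonds would be substantially broken at the transition state, while the product geometry would be only partly attained. It concluded that the transition state would be central.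

These expectations can now be set against the calculation one item at a time, and energy comes first. Unless something else is named, an energy here is an electronic energy at B3LYP-D3(BJ)/def2-TZVP on geometries from B3LYP-D3(BJ)/def2-SVP in the gas phase, and a barrier is counted from the minimum at the reactant end of the path. The step carries a barrier of 45.3 kcal/mol in electronic energy above the minimum at the reactant end of the path at B3LYP-D3(BJ)/def2-TZVP//B3LYP-D3(BJ)/def2-SVP in the gas phase. The blind forecast of 32.0 kcal/mol for the barrier in electronic energy above the minimum at the reactant end of the path at B3LYP-D3(BJ)/def2-TZVP//B3LYP-D3(BJ)/def2-SVP in the gas phase was 13.3 kcal/mol too low. For the products, the calculation adds a reaction energy in electronic energy between the minima at the two ends of the path at B3LYP-D3(BJ)/def2-TZVP//B3LYP-D3(BJ)/def2-SVP in the gas phase that comes to 35.5 kcal/mol.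

The geometry of the saddle point is the next question. The optimised structure there has a single imaginary frequency of 199i cm-1. Of the stretching of the two breaking bonds in the imaginary mode, N8-C4 makes up 40%. Along the path, the optimised geometries have N8-C4 measuring 1.39 Å at the reactant end of the path and N8-C4 measuring 2.16 Å at the transition state. The forecast of 1.75 Å for N8-C4 was 0.41 Å too short. The other breaking bond comes with C4-C5 measuring 1.56 Å at the reactant end of the path and C4-C5 measuring 2.31 Å at the transition state. The forecast of 2.05 Å for C4-C5 was 0.26 Å too short.

Electronic structure gives a further view of the same point. The bond orders are of Wiberg's kind, in the IAO basis and the charges are IAO charges, at B3LYP-D3(BJ)/def2-SVP. Charge comes first, at the atoms around the departing carbon. At that carbon the calculation has C4 with a charge of 0.38 e at the reactant end of the path and C4 with a charge of 0.18 e at the transition state. At its neighbour in the ring the calculation has C5 with a charge of 0.30 e at the reactant end of the path and C5 with a charge of 0.43 e at the transition state. The nitrogen appears as N8 with a charge of -0.17 e at the reactant end of the path and N8 with a charge of -0.24 e at the transition state.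

Bond orders at the saddle point come next. The bond order of N8-C4 at the transition state, 0.27, is larger than that of C4-C5, 0.21. In the same geometry the chain carries a bond order of 1.71 for N8-C2 at the transition state and a bond order of 1.11 for C6-C2. Also present are a bond order of 1.49 for C5-C6 and, on the departing fragment, a bond order of 2.36 for C4-O9.

How far have the two breaking bonds come? N8-C4 stands at 78% of its change in bond order, and C4-C5 stands at 76% of its change in bond order. On average the two breaking bonds stand at 77% of their change in bond order. The same geometry has a synchronicity of 0.99 at the transition state. Along the path the bonds change in one stage. On the position of the saddle point along the path, the blind forecast that the transition state would be central does not hold: the transition state is late.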